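In the reaction as drawn, `C[N:8]1[C:1](=[O:9])[C:5](=O)[C:2](Cl)=[C:4]1c1ccc(Br)cc1>>C/[N:8]=[C:4](\c1ccc(Br)cc1)[C:2](Cl)=[C:5]=O.[C-:1]#[O+:9]`, a methyl group stands on N8, a para-bromophenyl group on C4 and a chlorine on C2, and C1 and C5 are two neighbouring carbonyl carbons. As drawn, from left to right, this step is a loss of carbon monoxide from a pyrrole-2,3-dione to an imidoylketene.

The reactant, `C[N:8]1[C:1](=[O:9])[C:5](=O)[C:2](Cl)=[C:4]1c1ccc(Br)cc1`, is a single ring of five atoms, read round as N8, C1, C5, C2, C4 and back to N8. N8 has three bonds to carbon: one to the methyl group, one to C1 and one to C4. C1 bears O9 as its carbonyl oxygen and has nothing else on it beyond its two ring neighbours, N8 and C5. C5 bears the second carbonyl oxygen, which carries no label and stays double-bonded to C5 in the product. C2 and C4 are joined by the one carbon-carbon double bond of the ring, and each end of that bond holds a group: the chlorine on C2, the aryl ring on C4. The bonds to these three groups stay as drawn.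

Two bonds break, N8-C1 and C1-C5, and both are at C1. This takes C1 out of the ring with O9 still on it, as carbon monoxide, `[C-:1]#[O+:9]`, in which C1-O9 is a triple bond. What remains is the open chain `C/[N:8]=[C:4](/[C:2](Cl)=[C:5]=O)c1ccc(Br)cc1`. In it, N8-C4 rises to a double bond, giving an imine that bears the methyl group on nitrogen and the aryl ring on carbon. C5-C2 rises to a double bond, giving a ketene with the chlorine on C2, and C2-C4 drops to a single bond.

Counted from the reactant at its lowest located minimum; in this class one molecule passes through the saddle point; all at B3LYP-D3(BJ)/def2-SVP in the gas phase, the geometries and harmonic frequencies too. Added here is the change in zero-point energy, the energy that a molecule's vibrations keep even at absolute zero. 50.5 kcal/mol in electronic energy, 46.9 kcal/mol with zero-point energy: a correction of -3.6 kcal/mol. 176 reactions of the class are counted: their median correction is -3.5 kcal/mol, and four of five run from -3.7 kcal/mol to -3.2 kcal/mol. What to try on a further reaction of the class: take off 3.5 kcal/mol, allow a margin of 0.3 kcal/mol; at least four cases in five stayed inside that. Here: 47.0 kcal/mol with the median correction, 46.9 kcal/mol by the calculation: 0.1 kcal/mol apart, inside the margin.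

How often such an estimate holds was counted on some computed cases of the class; for further cases it may hold less often.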